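In the reaction `CC(=O)/[CH:9]=[N+:4](/C)[O-:3].COC(=O)O[CH:6]=[CH2:8]>>COC(=O)O[C@H:6]1[C@H:9](C(C)=O)[N:4](C)[O:3][CH2:8]1`, the first molecule carries an acetyl group on C9, and C9 is double-bonded to N4. N4 bears a methyl group and O3, with the formal positive charge on N4 and the formal negative charge on O3. In the second molecule, C6 carries the methoxycarbonyloxy group and C8 is a methylene end. C9-C6 forms and O3-C8 forms. C9-N4 drops to a single bond, and C6-C8 drops to a single bond. The product holds a five-membered ring of C6, C9, N4, O3 and C8. As drawn, from left to right, this step is a 1,3-dipolar cycloaddition of a nitrone to an alkene.

From the structures one would expect the acetyl group on C9 to lower the energy of the accepting orbital of the nitrone. The forecaster judged the alkene electron-rich. The forecaster reasoned that the interaction of the two should be favourable. The forecaster reasoned that a carbon-carbon bond forming ahead of the oxygen-carbon bond would help. For the overall energy, the forecaster reasoned that two pi bonds would give way to two single bonds in a new ring. The forecaster expected the lost conjugation between nitrone and acetyl group to offset some of that gain. The step should still run downhill in electronic energy.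

Here the level is ωB97M-V/def2-TZVP//B3LYP-D3(BJ)/def2-SVP in the gas phase, energies are told in electronic energy and a barrier is measured from the separated molecules, save where something else is named. The calculation arrives at a barrier that comes to 14.6 kcal/mol in electronic energy above the separated molecules at ωB97M-V/def2-TZVP//B3LYP-D3(BJ)/def2-SVP in the gas phase. The blind forecast of 15.5 kcal/mol for the barrier in electronic energy above the separated molecules at ωB97M-V/def2-TZVP//B3LYP-D3(BJ)/def2-SVP in the gas phase turned out 0.9 kcal/mol too high, which counts as a hit.

With zero-point energy included, the saddle point stands at a barrier that comes to 15.6 kcal/mol in electronic energy with zero-point energy above the separated molecules at ωB97M-V/def2-TZVP//B3LYP-D3(BJ)/def2-SVP in the gas phase. Enthalpy gives a barrier that comes to 15.0 kcal/mol in enthalpy above the separated molecules at ωB97M-V/def2-TZVP//B3LYP-D3(BJ)/def2-SVP in the gas phase. Free energy comes next, with a barrier that comes to 28.6 kcal/mol in free energy (harmonic, 1 atm) above the separated molecules at ωB97M-V/def2-TZVP//B3LYP-D3(BJ)/def2-SVP in the gas phase. The treatment of the low modes after Grimme yields a barrier that comes to 29.7 kcal/mol in free energy (low modes after Grimme, 1 atm) above the separated molecules at ωB97M-V/def2-TZVP//B3LYP-D3(BJ)/def2-SVP in the gas phase. The standard state of a dissolved species is the reference concentration to which its free energy is referred, conventionally the molar one. The harmonic treatment on that footing yields a barrier that comes to 26.7 kcal/mol in free energy (harmonic, 1 M) above the separated molecules at ωB97M-V/def2-TZVP//B3LYP-D3(BJ)/def2-SVP in the gas phase. With the low modes after Grimme, the saddle point stands at a barrier that comes to 27.8 kcal/mol in free energy (low modes after Grimme, 1 M) above the separated molecules at ωB97M-V/def2-TZVP//B3LYP-D3(BJ)/def2-SVP in the gas phase.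

The same geometries can carry other levels. The barrier in electronic energy above the separated molecules in the gas phase, always with the saddle point and the minima on both sides as optimised at B3LYP-D3(BJ)/def2-SVP, comes to 10.5 kcal/mol at B3LYP-D3(BJ)/def2-SVP, 19.5 kcal/mol at B3LYP/6-31G(d), 9.3 kcal/mol at PBE0-D3(BJ)/def2-SVP, 15.2 kcal/mol at ωB97X-D/6-311+G(d,p) and 14.6 kcal/mol at ωB97M-V/def2-TZVP. Shifts against the level of the geometry come next. In the first comparison, with B3LYP-D3(BJ)/def2-SVP as the reference, B3LYP/6-31G(d)//B3LYP-D3(BJ)/def2-SVP gives a barrier, counted from the separated molecules, that is 9.0 kcal/mol higher, in electronic energy in the gas phase. In the second, with B3LYP-D3(BJ)/def2-SVP as the reference, PBE0-D3(BJ)/def2-SVP//B3LYP-D3(BJ)/def2-SVP gives a barrier, counted from the separated molecules, that is 1.2 kcal/mol lower, in electronic energy in the gas phase. In the third, with B3LYP-D3(BJ)/def2-SVP as the reference, ωB97X-D/6-311+G(d,p)//B3LYP-D3(BJ)/def2-SVP gives a barrier, counted from the separated molecules, that is 4.7 kcal/mol higher, in electronic energy in the gas phase.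

Continuum media come last. For the polar medium, at B3LYP-D3(BJ)/def2-SVP, in electronic energy, a conductor-like polarizable continuum model of acetonitrile in place of the gas phase raises the barrier, counted from the separated molecules, by 2.1 kcal/mol. Its second model behaves alike in sign: at B3LYP-D3(BJ)/def2-SVP, in electronic energy, the SMD (solvation model based on density) continuum model of acetonitrile in place of the gas phase raises the barrier, counted from the separated molecules, by 1.7 kcal/mol. For the other medium, at B3LYP-D3(BJ)/def2-SVP, in electronic energy, a conductor-like polarizable continuum model of toluene in place of the gas phase raises the barrier, counted from the separated molecules, by 1.2 kcal/mol. Its second model completes the series: at B3LYP-D3(BJ)/def2-SVP, in electronic energy, the SMD (solvation model based on density) continuum model of toluene in place of the gas phase raises the barrier, counted from the separated molecules, by 1.5 kcal/mol.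

The step ends with a reaction energy of -27.2 kcal/mol in electronic energy between the minima at the two ends of the path at ωB97M-V/def2-TZVP//B3LYP-D3(BJ)/def2-SVP in the gas phase. The path also shows a reaction energy of -19.2 kcal/mol in electronic energy between the minima at the two ends of the path at B3LYP-D3(BJ)/def2-SVP in the gas phase. The step delivers a reaction energy of -33.5 kcal/mol in electronic energy between the separate, relaxed molecules of the two sides at ωB97M-V/def2-TZVP//B3LYP-D3(BJ)/def2-SVP in the gas phase. The blind forecast of -25.0 kcal/mol for the reaction energy in electronic energy between the separate, relaxed molecules of the two sides at ωB97M-V/def2-TZVP//B3LYP-D3(BJ)/def2-SVP in the gas phase turned out 8.5 kcal/mol too high.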